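`C[C:4]1=[CH:11][C@@:1]2(C3OCCO3)[N:9]=[N:10][C@@H:5]1[N:7]=[N:2]2`

A dioxolane ring, attached through the carbon between its two oxygens, sits on the bridgehead C1, and a methyl group sits on C4, next to the bridgehead C5, in the reaction `C[C:4]1=[CH:11][C@@:1]2(C3OCCO3)[N:9]=[N:10][C@@H:5]1[N:7]=[N:2]2>>C[c:4]1[cH:5][n:10][n:9][c:1](C2OCCO2)[cH:11]1.[N:2]#[N:7]`.

The step drawn here, read from left to right, is a retro-Diels-Alder loss of dinitrogen from the bicyclic adduct of an azine and an alkyne.

The reactant is a bicycle in which C1 and C5 are linked by three bridges of two atoms each: N9 and N10, N2 and N7, and C11 and C4, each pair double-bonded as drawn. C5 and C11 each carry one hydrogen atom. Two bonds break, C5-N7 and N2-C1, and the bridge of N2 and N7 leaves as dinitrogen, in which N7-N2 rises to a triple bond. The six-membered ring of C1, C11, C4, C5, N10 and N9, already one of the rings of the bicycle, is now a pyridazine with nothing bridging it. Outside this ring, C5 now bears its hydrogen atom alone and C1 the dioxolane ring alone. C5-N10, C5-C4, C1-N9 and C1-C11 gain double-bond character, while N9-N10 and C4-C11, drawn double in the reactant, give up part of theirs.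

Harmonic frequencies, geometries and energies all come from B3LYP-D3(BJ)/def2-SVP; an ideal gas, 1 atm, 298.15 K; both barriers are heights above the reactant at its lowest located minimum; throughout this class one molecule passes through the saddle point.

A free energy of activation holds more than the electronic barrier: the changes in zero-point energy and thermal enthalpy, and the entropy change times minus the temperature.

The correction of -1.0 kcal/mol carries this step's electronic barrier, 1.5 kcal/mol, to the barrier in free energy, 0.5 kcal/mol.

By itself the entropy term is -0.1 kcal/mol: on one molecule's way to the saddle point, translation and nearly all rotation stay as they were.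

Four in five of 53 counted steps of the class show a correction from -1.0 kcal/mol to -0.7 kcal/mol, median -0.8 kcal/mol; this step's correction lies at the lower end of that range.

A margin of 0.2 kcal/mol around the electronic barrier less 0.8 kcal/mol took in at least four in five of these steps: keep it for a further step.

Here: 1.5 kcal/mol less 0.8 kcal/mol leaves 0.7 kcal/mol, against 0.5 kcal/mol computed: 0.2 kcal/mol apart, inside the margin.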